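`C=C[C:9]#[N+:7][O-:6].C[C:8](C)=[N:2]CC#N`

Notes to self on this step. Bonds to make: C9-N2 and O6-C8, in `C=C[C:9]#[N+:7][O-:6].C[C:8](C)=[N:2]CC#N>>C=C[C:9]1=[N:7][O:6][C:8](C)(C)[N:2]1CC#N`. As drawn, from left to right, this step is a 1,3-dipolar cycloaddition of a nitrile oxide to an imine. Partner A is `C=C[C:9]#[N+:7][O-:6]`, which bears O6, N7 and C9, and partner B is `C[C:8](C)=[N:2]CC#N`, which bears N2 and C8. In partner A, N7 sits between O6 and C9; in partner B, N2 is doubly bonded to C8. As drawn, N2-C8 drops to a single bond, and C9-N7 is triple on the left and double on the right. C9 carries the vinyl group, C8 carries two methyl groups and N2 carries the cyanomethyl group. The new ring has five atoms: C9, N7, O6, C8 and N2. Open questions: how close are the reacting atoms at the saddle point, how far has each bond come, in what sequence do the two new bonds change, what does it cost to bend each partner, how high is the climb, and where does the step end?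

The saddle point shows lengths of 2.04 Å for C9-N2 and 2.44 Å for O6-C8 at the transition state. For comparison, the finished ring has a C9-N2 distance of 1.41 Å at the product end of the path and an O6-C8 distance of 1.45 Å. Charges are IAO charges and bond orders are Wiberg bond orders in the IAO basis, at B3LYP-D3(BJ)/def2-SVP. The same structure has a C9-N2 bond order of 0.32 at the transition state and an O6-C8 bond order of 0.15. For the bonds already present, it has a C9-N7 bond order of 2.03, an N2-C8 bond order of 1.64 and an N7-O6 bond order of 1.37. C9-N2 has made 31% of its change in bond order, and O6-C8 has made 17% of its change in bond order. The transition state is early, and the path has a single stage. And the sequence? Along the path C9-N2 changes before O6-C8.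

Does charge shift at the atoms of the new C9-N2 bond? N2 shows -0.32 e on N2 at the reactant end of the path, then -0.26 e on N2 at the transition state. C9 shows 0.02 e on C9 at the reactant end of the path, then 0.08 e on C9 at the transition state.

Now the energies. What follows is free energy (low modes after Grimme, 1 M) at ωB97M-V/def2-TZVP on geometries from B3LYP-D3(BJ)/def2-SVP in the gas phase wherever nothing else is named, with each barrier counted from the complex of the two partners. What does the bending cost? The 19.8 kcal/mol of electronic energy to distort partner A, the 2.2 kcal/mol of electronic energy to distort partner B and the electronic interaction energy of -17.8 kcal/mol between them add up to the barrier of 4.2 kcal/mol in electronic energy above the separated molecules at B3LYP-D3(BJ)/def2-SVP in the gas phase. For the climb from the complex, the calculation gives a barrier in free energy (low modes after Grimme, 1 M) above the complex of the two partners at ωB97M-V/def2-TZVP//B3LYP-D3(BJ)/def2-SVP in the gas phase that comes to 18.8 kcal/mol. The step ends with a reaction energy of -30.7 kcal/mol in free energy (low modes after Grimme, 1 M) between the minima at the two ends of the path at ωB97M-V/def2-TZVP//B3LYP-D3(BJ)/def2-SVP in the gas phase.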